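A: Start with what stays the same on both sides: `[Ni:3]([CH2:4][CH2:5]c1c(cccc1)NCc1oc(CNc2c(cccc2)Cl)cc1)(<-[P:6](C(C)(C)C)(C(C)(C)C)C(C)(C)C)[Cl:1]>>[NiH:3]<-1([Cl:1])(<-[P:6](C(C)(C)C)(C(C)(C)C)C(C)(C)C)<-[CH:5](c2c(NCc3oc(CNc4ccccc4Cl)cc3)cccc2)=[CH2:4]1`

B: The furan ring stays, with a methylene group on each ring carbon next to its oxygen, and each methylene group carries a secondary amine. One amine nitrogen bears a chlorophenyl ring, with the chlorine on the ring carbon beside the one holding nitrogen. The other amine nitrogen sits on a benzene ring, and the neighbouring ring carbon holds C5. The tert-butyl groups stay on P6 as well.

A: And the part that reacts?

B: C4 is a methylene carbon bonded to Ni3 and to C5, and C5 carries H5. What happens here is the loss of a beta hydrogen from a nickel alkyl to the metal.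

A: What sits on the metal?

B: At the start Ni3 holds tri-tert-butylphosphine and chloride. A neural network potential named OrbMol v2 supplied both geometries and energies.

A: Which atoms take part?

B: In the drawing Ni3-H5 forms while C5-H5 breaks; C5 joins Ni3 as part of the bound alkene.

A: Does the metal already touch that hydrogen?

B: Though it is not drawn, at the start H5 and C5 are already held by Ni3, an agostic contact.

A: Which spin state applies?

B: All three points were computed with paired spins, as a singlet.

A: How do the ligands sit around Ni3?

B: At the start C4 stands across Ni3 from P6, at the end the former H5 from Cl1, and no rearranged form was examined.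

A: What does the contact look like at the start?

B: At the outset C5-H5 stands at 1.23 Å, and Ni3-C5 is 2.15 Å at the outset. At the outset the angle C5-H5-Ni3 measures 97°.

A: How does the hydrogen travel after that?

B: Ni3-H5 is 1.63 Å at the outset, 1.44 Å at the top and 1.44 Å at the finish. No length is given for C5-H5 in the transition structure, where the method is less sure.

A: What happens along the carbon pair?

B: At the outset Ni3-C4 is 1.88 Å, at the top 2.02 Å. C4-C5 stands at 1.39 Å at the top, against 1.47 Å at the outset and 1.36 Å at the finish.

A: And the bonds to phosphorus and chlorine?

B: Ni3-P6 is 2.33 Å at the outset, 2.24 Å at the top and 2.18 Å at the finish. At the top Ni3-Cl1 comes to 2.23 Å; it is 2.18 Å at the outset and 2.24 Å at the finish.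

A: Now the energies: how were they treated?

B: OrbMol v2 was fitted to ωB97M-V/def2-TZVPD; a small network trained at this level on similar steps corrected its electronic energies.

A: What does the step cost?

B: Gas-phase electronic energy is meant, measured from the first minimum, unless noted. The step begins with a climb of 3.4 kcal/mol in electronic energy to the saddle point. A single starting conformer stands behind the barrier.

A: And with the thermal terms added?

B: Read 3.1 kcal/mol as the free energy of activation at 298 K and one atmosphere (Grimme's treatment of low modes). The correction enters the electronic energy only, and the thermal terms are the potential's own.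

A: Where does the step end?

B: The second minimum sits 1.8 kcal/mol above the first in electronic energy. In free energy at 298 K the end lies at 1.9 kcal/mol against the start.

A: How firmly is that end held?

B: In one direction, forward or back, the barrier is near the method's error. Electronic energies hold no zero-point energy, while a hydrogen moves in this step. With zero-point energy the reverse barrier lies under one kcal/mol.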